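`COC(=O)[C:9](/[CH:6]=[CH:1]/c1ccccn1)=[N+:7]=[N-:8]`

The diazo carbon C9 carries the methyl ester group and is bonded to C6 of an alkene. The other alkene carbon, C1, carries a pyridine ring, attached through the ring carbon next to the pyridine nitrogen; C6 and C1 each bear one hydrogen. The diazo unit runs from C9 to N7 and on to the terminal N8, with the formal positive charge on N7 and the formal negative charge on N8. The reaction as drawn is `COC(=O)[C:9](/[CH:6]=[CH:1]/c1ccccn1)=[N+:7]=[N-:8]>>COC(=O)[C:9]1=[CH:6][C@@H:1](c2ccccn2)[N:8]=[N:7]1`. The step drawn here, read from left to right, is a 1,5-electrocyclisation of a vinyldiazo compound to a 3H-pyrazole. The reactant holds an open chain of five atoms, C1, C6, C9, N7 and N8, with C1 at one end and N8 at the other. One bond forms: C1-N8 joins the two ends of this chain. C1-C6 and C9-N7 each drop to a single bond, and C6-C9 rises to a double bond. The new five-membered ring contains a nitrogen-nitrogen double bond and carries no formal charges. C1, now a saturated ring carbon, bears its hydrogen and the pyridine ring and is a stereocentre as drawn. C9, bearing the ester group, and C6, bearing its hydrogen, are the two alkene carbons of the ring. The two barriers told here count from the reactant at its lowest located minimum; in this class one molecule passes through the saddle point; all at B3LYP-D3(BJ)/def2-SVP in the gas phase, the geometries and harmonic frequencies too. The zero-point energy is the vibrational energy left at absolute zero; the saddle point's share less the starting point's is added to the electronic barrier. The electronic barrier of this step, 29.7 kcal/mol, becomes 28.5 kcal/mol with zero-point energy: the correction amounts to -1.2 kcal/mol. Counted over 74 of the class's steps, the correction has a median of -1.0 kcal/mol; the middle four fifths reach from -1.2 kcal/mol to -0.8 kcal/mol; the step told here lies at the lower end of that range. With only the electronic barrier of a further step in hand: take off 1.0 kcal/mol, keep 0.2 kcal/mol as margin; at least four of five counted steps lay inside. Here: 29.7 kcal/mol less 1.0 kcal/mol leaves 28.7 kcal/mol, against 28.5 kcal/mol computed: 0.2 kcal/mol apart, inside the margin.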